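I start at the reactant end of the path, with the two partners as drawn. One partner is `C[S:3]Cc1ccco1`. Its five-membered ring holds one oxygen and four carbons. S3 carries a methyl group and a methylene group, and the methylene group is attached to that ring. The other partner is `C1C[CH:2]([Cl:8])C1`. It is a four-membered ring of carbons. C2 is one of those ring carbons, and it carries Cl8.

I write the whole step down so that I can compare both sides: `C[S:3]Cc1ccco1.C1C[CH:2]([Cl:8])C1>>C[S@@+:3](Cc1ccco1)[CH:2]1CCC1.[Cl-:8]`.

The step drawn here, read from left to right, is a bimolecular alkylation of a sulfide by an alkyl halide to a sulfonium salt.

Now I compare the two sides atom by atom. On the left C2 has no bond to S3. On the right it has no bond to Cl8. On the right S3 carries three carbon groups: the methyl group, the methylene group and the ring of C2. S3 has a formal positive charge there. Cl8 stands alone with a formal negative charge. The methylene group stays attached to S3 on both sides. The methyl group stays on S3 as well. The five-membered ring is the same on both sides. That leaves two bonds on my list. S3-C2 forms. C2-Cl8 breaks. Those two bonds are the ones I watch, and C2 is the atom they share.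

I fix my conventions now. The bond orders are of Wiberg's kind, in the IAO basis. Barriers are counted from the complex of the two partners; unless something else is named they are given in electronic energy, in a conductor-like polarizable continuum model of acetonitrile, at B3LYP-D3(BJ)/ma-def2-SVP (with p functions on hydrogen); the geometries were optimised in that medium too.

Now the path itself. The path runs in one stage.

Where does the transition state lie? The transition state lies at 48% of the stretch of the path in which the bonds change. I look there at S3, C2 and Cl8: at 48% of the stretch of the path in which the bonds change the electronic energy at B3LYP-D3(BJ)/ma-def2-SVP (with p functions on hydrogen) in a conductor-like polarizable continuum model of acetonitrile is 22.1 kcal/mol above the complex of the two partners, with S3-C2 at 2.64 Å (bond order 0.31), C2-Cl8 at 2.56 Å (0.33).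

How high is the barrier? I write down a 22.1 kcal/mol barrier in electronic energy above the complex of the two partners at B3LYP-D3(BJ)/ma-def2-SVP (with p functions on hydrogen) in a conductor-like polarizable continuum model of acetonitrile. Beside it I set a 30.7 kcal/mol barrier in electronic energy above the complex of the two partners at ωB97M-V/def2-TZVP//B3LYP-D3(BJ)/ma-def2-SVP (with p functions on hydrogen) in a conductor-like polarizable continuum model of acetonitrile.

How far have the two changing bonds come at the transition state, on average? The two forming and breaking bonds have made 49% of their change in bond order at the transition state, on average: by that measure (under 40% early, over 60% late) it is central; where it lies on the way, in per cent of the stretch, is another measure.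

Then I read S3-C2 and C2-Cl8 again: at 100% of the stretch of the path in which the bonds change the electronic energy at B3LYP-D3(BJ)/ma-def2-SVP (with p functions on hydrogen) in a conductor-like polarizable continuum model of acetonitrile is 3.7 kcal/mol above the complex of the two partners, with S3-C2 at 2.01 Å (bond order 0.86), C2-Cl8 at 3.12 Å (0.02).

The point at 100% of that stretch is not the path's end: its energy stands 8.1 kcal/mol above the minimum at the product end of the path. The calculation gives a reaction energy of -4.4 kcal/mol in electronic energy between the minima at the two ends of the path at B3LYP-D3(BJ)/ma-def2-SVP (with p functions on hydrogen) in a conductor-like polarizable continuum model of acetonitrile.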